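Read the groups off the drawing: `Cl[C:2]1=[CH:8][C@@H:6](c2ccccc2)[N:4]=[N:5][CH2:9]1>>Cl[C:2](/[CH:8]=[CH:6]/c1ccccc1)=[CH2:9].[N:4]#[N:5]`. The starting material is a six-membered ring of four carbons and two nitrogens, with the nitrogens side by side and joined by a double bond. On one side of that nitrogen pair, N4 is bonded to C6, which carries a phenyl group and one hydrogen and is a stereocentre. On the other side, N5 is bonded to C9, a methylene with two hydrogens and no other group. C8, with one hydrogen, stands next to C6 and is double-bonded to C2. C2 carries the chlorine and is bonded to C9, so the chlorine sits one atom away from the methylene. The reaction takes the ring apart at both nitrogens: C6-N4 breaks and C9-N5 breaks. N4 and N5 leave as dinitrogen, and N4-N5 rises to a triple bond. The four carbons remain as an open-chain diene. C6-C8 rises to a double bond, drawn trans, and C6 now bears just the phenyl group and its hydrogen. C2-C9 rises to a double bond, which makes C9 a terminal methylene, and C8-C2 drops to a single bond.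

We have computed 42 reactions of this reaction's class ourselves and counted them into a card (the numbers of one class's reactions, counted together); as drawn, each of them is a retro-Diels-Alder loss of dinitrogen from a 3,6-dihydropyridazine to a diene; all of them start from a 3,6-dihydropyridazine with groups beside nitrogen and on the double bond; the card takes, of each reaction, the path that forms the new stereogenic double bond in the (E) form. Energies are electronic energies at ωB97M-V/def2-TZVP//B3LYP-D3(BJ)/def2-SVP in the gas phase; a barrier counts from the minimum at the reactant end of the path. On the card the middle eight tenths of the barriers run from 9.9 kcal/mol to 16.7 kcal/mol, around a median of 12.5 kcal/mol. Tried on its own members, each left out in turn, the median of the others misses the calculated barrier by 2.3 kcal/mol on the mean; 45% of these estimates lie within two kcal/mol. Estimated from the other members alone, this reaction's barrier is 12.6 kcal/mol. This reaction's own calculation finds a barrier of 10.2 kcal/mol. Against the card's middle eight tenths this barrier lies inside the span. At 2.4 kcal/mol too high, the estimate's miss is about as large as the card's mean error of 2.3 kcal/mol. The two breaking bonds go by length on the card: the shorter of each reaction with the shorter ones, the longer with the longer; at the saddle point, for the shorter breaking bond (C9-N5 here) eight of ten of the card's reactions have 1.66 Å to 1.85 Å, the card estimates 1.77 Å, and the calculation gives 1.69 Å; for the longer breaking bond (C6-N4 here) eight of ten of the card's reactions have 1.85 Å to 1.96 Å, the card estimates 1.89 Å, and the calculation gives 1.91 Å.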